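Read from the labelled reaction `Fc1cccc([N:5]=[N+:1]=[N-:4])c1.COC[C:3]#[CH:2]>>COC[c:3]1[n:5](-c2cccc(F)c2)[n:1][n:4][cH:2]1`, the bonds to be made are N5-C3 and N4-C2, and none has to be broken. As drawn, from left to right, this step is a 1,3-dipolar cycloaddition of an azide to an alkyne. The azide is a benzene ring that carries a fluorine atom and, meta to it, a chain of three nitrogen atoms. N5 is the chain atom bonded to the ring carbon, N1 is the central atom with a formal positive charge, and N4 is the terminal atom with a formal negative charge. The other reactant is a terminal alkyne: C2 bears one hydrogen, and C3 bears a methoxymethyl group, a methylene carbon joined through oxygen to a methyl group. The new bond N5-C3 joins the aryl-bearing nitrogen to the substituted alkyne carbon, and the new bond N4-C2 joins the terminal nitrogen to the carbon with the hydrogen. The triple bond C3-C2 of the alkyne is drawn in the product as a ring bond. The product is a triazole, a five-membered ring drawn with the atoms C3, N5, N1, N4 and C2 in that sequence. Its neighbouring ring atoms N5 and C3 carry the fluorophenyl and methoxymethyl groups, and N1 and N4 carry no substituent. The product is drawn with no formal charge. Barriers are told in electronic energy, at B3LYP-D3(BJ)/def2-SVP; no structure was relaxed in a solvent model: each such model acts on the gas-phase geometries as they are; barriers are heights above the separated molecules. This step's barrier is 12.7 kcal/mol in the gas phase and 14.3 kcal/mol in a conductor-like polarizable continuum model of acetonitrile; the shift with the change of medium is +1.6 kcal/mol. Looking at all 486 counted steps of this class, the barrier shifts by a median of +2.0 kcal/mol, in eight of ten steps by +1.0 kcal/mol to +3.1 kcal/mol; this step is one of the counted; it lies within that span. As for a further step of this class, add 2.0 kcal/mol to the value in the gas phase, and the result estimates that step's barrier in the conductor-like model of acetonitrile, plus or minus 1.1 kcal/mol, the span's greatest distance from the median; the margin is as wide as the shift scatters in the class and says nothing of a model's accuracy; the margin of this class is larger than half of its median shift (1.1 kcal/mol against 2.0 kcal/mol): in eight of ten counted steps the barrier shifts the same way, by +1.0 kcal/mol at one end and +3.1 kcal/mol at the other. With this step's own numbers the rule reads 12.7 kcal/mol plus 2.0 kcal/mol, or 14.7 kcal/mol; the calculation in the conductor-like model of acetonitrile gives 14.3 kcal/mol, so that 0.4 kcal/mol lies between the two, inside the margin; the barrier in the gas phase, left as it is, lies 1.6 kcal/mol from the value computed in the conductor-like model of acetonitrile.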